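`[Pd+:4](<-[P:3](c1ccccc1)(c1ccccc1)c1ccccc1)(<-[OH:5][B-:6]1([c:2]2ccc(cc2)F)OCCO1)[c:1]1cc(cs1)[C@]1(C(C=C(C(=O)O)O1)=O)C>>[Pd:4](<-[OH:5][B:6]1OCCO1)(<-[P:3](c1ccccc1)(c1ccccc1)c1ccccc1)([c:2]1ccc(cc1)F)[c:1]1cc(cs1)[C@]1(C(C=C(O1)C(=O)O)=O)C` You asked how the fluoroaryl ring gets from boron to palladium. Let us walk in from the far end of the drawing. A carboxylic acid sits on a five-membered ring that holds an oxygen, a ketone and a carbon-carbon double bond. The quaternary stereocentre of that ring carries a methyl group and a thiophene, and the thiophene carbon C1, next to the sulfur, is bonded to Pd4. That brings us to the metal, which also holds P3 and the hydroxyl oxygen O5. P3 belongs to triphenylphosphine. From O5 the path leads on to B6, which carries the oxygens of an ethylene glycol ring and the aryl carbon C2, with fluorine para to it. C2 already touches Pd4 at the start, though the drawing shows no bond between the two. What happens here is the transmetalation of an aryl boronate to palladium. Pd4-C2 forms and C2-B6 breaks. A neural network potential named OrbMol v2 produced both geometries and energies.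

The forecaster worked from the drawing alone. It read Pd4 as a positively charged centre whose open site was already taken by C2, which still belonged to the tetrahedral boronate, and it judged that no ligand had to leave and little reorganisation was needed. The electron-poor metal, it reasoned, would pull hard on C2, while the glycol oxygens and O5 eased boron towards a neutral trigonal centre, with O5 staying on palladium throughout. The para fluorine seemed only a minor drag on the aryl group. The real costs, in its view, were the tension in the ring of Pd4, O5, B6 and C2 and the phosphine sitting opposite C2, which held the new bond long. Together these suggested a moderate barrier. It pictured a saddle point somewhat early to central, with the new bond only a little beyond its finished length and the old bond well stretched.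

Now for what the calculation found, with each verdict given as we reach it. The potential approximates ωB97M-V in def2-TZVPD. Look first at the arrangement on the metal. Around Pd4, C2 faces P3 and O5 faces C1 at the top of the barrier. Now follow the bond being made. At the top of the barrier Pd4-C2 reads 2.14 Å; it is 2.35 Å in the starting form and 2.03 Å in the final form. On the forming bond at the transition state the forecaster gave 2.20 Å, which is 0.06 Å too long. Next comes the bond being given up. C2-B6 is 1.64 Å in the starting form and 2.00 Å at the top of the barrier. For the breaking bond at the saddle point the forecast stood at 1.93 Å, 0.07 Å too short. Boron has its own story to tell. B6-O5 runs from 1.55 Å in the starting form to 1.46 Å at the top of the barrier and to 1.39 Å in the final form. In the starting form the sum of the three oxygen-boron-oxygen angles at B6 is 325°, at the top of the barrier 342°, in the final form 360°. The remaining ligands complete the picture. Pd4-C1 keeps the value 1.97 Å from start to end. Pd4-P3 goes from 2.25 Å through 2.32 Å at the top of the barrier to 2.39 Å. Pd4-O5 is 2.11 Å in the starting form and 2.15 Å at the top of the barrier. Last comes the energy. Counting starts at the starting form, with gas-phase electronic energy. The step carries a barrier of 12.5 kcal/mol. One initial conformer lies behind the barrier. The guess for the barrier, 11.0 kcal/mol, came out 1.5 kcal/mol too low. The end lies at 0.1 kcal/mol against the start, which counts as level. No further arrangement of the groups round palladium was computed.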